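Look at the groups around the reacting atoms in `O=c1o[cH:8][cH:6][cH:3][cH:5]1.C[Si](C)(C)O[CH:1]=[CH2:7]>>C[Si](C)(C)O[C@H:1]1[C@@H:5]2C(=O)O[C@@H:8]([CH:6]=[CH:3]2)[CH2:7]1`. The step drawn here, read from left to right, is a Diels-Alder reaction of a 2-pyrone with an alkene. What sits on the pyrone `O=c1[cH:5][cH:3][cH:6][cH:8]o1`? C8 carries the ring oxygen and a hydrogen, and C5 carries the carbonyl carbon and a hydrogen; C6 and C3 lie between them, each with its own hydrogen. And on the alkene `[CH2:7]=[CH:1]O[Si](C)(C)C`? C1 bears the trimethylsilyloxy group and a hydrogen, while C7 is a methylene end. Which bonds change? Two bonds form: C5-C1 and C8-C7. C1-C7, C5-C3 and C6-C8 each drop to a single bond, and C3-C6 rises to a double bond. What is new in the product `C[Si](C)(C)O[C@@H:1]1[CH2:7][C@@H:8]2[CH:6]=[CH:3][C@H:5]1C(=O)O2`? A six-membered carbon ring runs through C1, C5, C3, C6, C8 and C7, and you can see the carbonyl carbon and the ring oxygen bridging C5 and C8. C1 now bears the silyloxy group on a ring carbon, and C7 is a ring methylene.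

Barriers from the separated molecules, in electronic energy, in the gas phase, on geometries optimised at B3LYP-D3(BJ)/def2-SVP. Between B3LYP-D3(BJ)/def2-SVP and B3LYP-D3(BJ)/def2-TZVP this step's barrier moves by +4.0 kcal/mol: from 14.1 kcal/mol to 18.1 kcal/mol. For that change the class's median is +4.8 kcal/mol over 180 steps computed alike; eight of ten lie between +4.0 kcal/mol and +6.1 kcal/mol; this step lies at the lower edge of that span. For a next step computed alike expect the barrier at B3LYP-D3(BJ)/def2-TZVP within 1.3 kcal/mol of its barrier at B3LYP-D3(BJ)/def2-SVP plus the class's median: it held in eight of ten or more of these steps. This step's own two misses: 4.0 kcal/mol with nothing added, 0.8 kcal/mol with the median added (18.9 kcal/mol against 18.1 kcal/mol); the second is within the allowance. The 180 steps counted include this step.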